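At the reacting atoms of `[CH:7]#[N+:6][CH2-:9].CC(=O)N[C:3](C)=[CH2:4]>>CC(=O)N[C@@:3]1(C)[CH2:9][N:6]=[CH:7][CH2:4]1`, the groups can be read off directly: C3 carries a methyl group and the nitrogen of an acetylamino group, C4 carries two hydrogens, C7 one hydrogen and C9 two hydrogens. The step drawn here, read from left to right, is a 1,3-dipolar cycloaddition of a nitrile ylide to an alkene. The nitrile ylide `[CH:7]#[N+:6][CH2-:9]` is a chain of three heavy atoms, C7, N6 and C9. C7 is joined to N6 by a triple bond and N6 to C9 by a single bond; the formal positive charge stands on N6 and the formal negative charge on C9. The alkene `CC(=O)N[C:3](C)=[CH2:4]` has its double bond between C3 and C4. The product `CC(=O)N[C@@:3]1(C)[CH2:9][N:6]=[CH:7][CH2:4]1` is a neutral molecule with a five-membered ring of C3, C9, N6, C7 and C4. Two bonds form: C7-C4 joins the hydrogen-bearing end of the ylide to the methylene end of the alkene, and C9-C3 joins the methylene end of the ylide to the substituted alkene carbon. No bond breaks as drawn. C4-C3 drops to a single bond. The triple bond at C7 appears as a double bond to N6 on the product side. C3 now has four different neighbours and is drawn as a stereocentre of one configuration.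

Both levels are run on one set of geometries, from B3LYP-D3(BJ)/def2-SVP; the comparison is of electronic energies in the gas phase; each reaction energy is taken between the separate, relaxed molecules of the two sides. From M06-2X/def2-TZVP to ωB97M-V/def2-TZVP this step's reaction energy goes from -70.7 kcal/mol to -75.0 kcal/mol; that is a shift of -4.3 kcal/mol. For this class (262 counted steps), the same change of level shifts the reaction energy by -3.8 kcal/mol in the median, by -4.3 kcal/mol to -3.4 kcal/mol in eight of ten; this step is among those counted and lies at the lower end of that span. On a further step of the class, the estimate of the reaction energy at ωB97M-V/def2-TZVP is the value at M06-2X/def2-TZVP less 3.8 kcal/mol, give or take 0.5 kcal/mol, as far as that span reaches from the median; what the margin covers is the shift's spread among the counted steps, not the error of either level. Worked on this step, -70.7 kcal/mol less 3.8 kcal/mol makes -74.5 kcal/mol; the calculation at ωB97M-V/def2-TZVP has -75.0 kcal/mol, 0.5 kcal/mol away, inside the margin.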